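`Clc1ccc(/[CH:3]=[S+:6]/[O-:1])cc1.[CH:9]#[CH:4]`

Take the two drawings. Acetylene, `[CH:9]#[CH:4]`, is the same partner in both reactions, with C9 and C4 as its two carbons. The other partner is a chain of three atoms, C3, S6 and O1, and the one change sits on its carbon end: a 4-chlorophenyl ring on C3 in `[O-:1]/[S+:6]=[CH:3]/c1ccc(Cl)cc1`, an isopropyl group on C3 in `CC(C)/[CH:3]=[S+:6]/[O-:1]`. C3-C9 and O1-C4 are the two bonds that form, and with S6 in the chain they close a ring of five atoms, as in `Clc1ccc([C@H:3]2[CH:9]=[CH:4][O:1][S:6]2)cc1` and `CC(C)[C@@H:3]1[CH:9]=[CH:4][O:1][S:6]1`. C3-S6 drops to a single bond, and the triple bond between C9 and C4 ends up as a double bond. The changed group stands directly on C3, an atom that gains a bond.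

The forecaster expected the aryl ring to lower the reactant's energy by spreading its charge over the ring. The forecaster reasoned that this help would be largely lost at the transition state, with C3 bending toward its product shape. The isopropyl group should have no such help to lose, and it should only push electrons inductively toward C3. The forecaster judged its size a small penalty against a partner as slender as acetylene. The forecaster concluded that the isopropyl member would have the lower barrier and guessed a size for the gap.

Barriers are counted from the separated molecules; unless something else is named they are given in electronic energy, in the gas phase, at ωB97M-V/def2-TZVP//B3LYP-D3(BJ)/def2-SVP. The blind forecast that the isopropyl member would have the lower barrier does not hold: the barrier in electronic energy above the separated molecules at ωB97M-V/def2-TZVP//B3LYP-D3(BJ)/def2-SVP in the gas phase for the isopropyl member, 21.7 kcal/mol, is higher than that for the 4-chlorophenyl member, 19.2 kcal/mol. On the size of that gap, the blind forecast of 2.0 kcal/mol for the gap by which the isopropyl member would lie below the other, both barriers taken in electronic energy above the separated molecules at ωB97M-V/def2-TZVP//B3LYP-D3(BJ)/def2-SVP in the gas phase, came out 4.5 kcal/mol too large. Read from one member to the other, the barrier in electronic energy above the separated molecules at ωB97M-V/def2-TZVP//B3LYP-D3(BJ)/def2-SVP in the gas phase of the 4-chlorophenyl member lies 2.5 kcal/mol below that of the isopropyl member.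

Now the transition states. C3 is where the group sits, and C3-C9 is the bond to ask about there. The 4-chlorophenyl member comes with 2.20 Å for C3-C9 and 2.13 Å for O1-C4 at the transition state of the 4-chlorophenyl member, and the isopropyl member comes with 2.18 Å for C3-C9 and 2.20 Å for O1-C4 at the transition state of the isopropyl member. By bond order is meant the Wiberg bond order in the IAO basis, by charge the IAO charge, at B3LYP-D3(BJ)/def2-SVP. The two members are about the same in the C3-C9 distance, the charge on C3, the charge on O1, the charge on C9 and the charge on C4, all at the transition state. The bond at the other end of the ring is O1-C4, and there O1-C4 at the transition state of the 4-chlorophenyl member, 2.13 Å, is shorter than that bond at the transition state of the isopropyl member, 2.20 Å. The transition state is early in both members. On the product side, the reaction energy in electronic energy between the separate, relaxed molecules of the two sides at ωB97M-V/def2-TZVP//B3LYP-D3(BJ)/def2-SVP in the gas phase for the isopropyl member, -53.8 kcal/mol, and that for the 4-chlorophenyl member, -53.0 kcal/mol, are about the same. Each member also has a second barrier figure. The barrier in electronic energy above the separated molecules at B3LYP-D3(BJ)/def2-SVP in the gas phase for the 4-chlorophenyl member, 10.3 kcal/mol, is lower than that for the isopropyl member, 11.5 kcal/mol. And how does the O1-C4 distance at the transition state sit beside the barrier?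

In this pair the lower barrier in electronic energy above the separated molecules at ωB97M-V/def2-TZVP//B3LYP-D3(BJ)/def2-SVP in the gas phase goes with the shorter O1-C4 distance at the transition state.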